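A: Look at what is drawn in `ON[C:4]12N[N:9]1[CH:2]=[CH:6]2`. C4 carries the hydroxylamino group and sits in two small rings at once. One ring has three members: C4, N9 and the nitrogen that bears a hydrogen. The other ring has four members and holds the double bond between C2 and C6. The two rings share the edge C4-N9.

B: And the product?

A: It is `ON[c:4]1[nH][n:9][cH:2][cH:6]1`, a single ring of five members. The bond C4-N9 breaks, and all ring atoms end up in one cycle. The hydrogen on the ring nitrogen stays where it is.

B: What would one say from the drawings alone?

A: The forecaster reasoned that opening two small fused rings into a stabilised five-membered ring should release a great deal of energy. It reasoned that the lone pairs on the two nitrogens could feed into the breaking bond, and that the group on C4 should steady positive character developing there. The barrier was therefore expected to be small for a bond cleavage. The forecaster argued that such a release of energy should put the transition state close to the reactant. It thought that nothing besides this one cleavage would need to happen, so that a single stage was expected.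

B: Fine. Conventions, then the path.

A: For all that comes now, energies are given in electronic energy at B3LYP-D3(BJ)/def2-SVP in the gas phase, unless something else is named, and a barrier is counted from the minimum at the reactant end of the path. Also, the bond orders are of Wiberg's kind, in the IAO basis.

B: Where does the top of the path lie, and how does the shared edge look there?

A: Near the top, at 51% of the stretch of the path in which the bonds change the electronic energy at B3LYP-D3(BJ)/def2-SVP in the gas phase is 5.4 kcal/mol above the minimum at the reactant end of the path, with C4-N9 at 1.77 Å (bond order 0.53). As to the saddle point itself, the transition state comes at 54% of the stretch of the path in which the bonds change.

B: How does that sit with the forecaster's placement?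

A: The blind forecast that the transition state would be early does not hold: judged by how far the bond changes have come, the transition state is central.

B: And the height?

A: Along the path itself the calculation finds a 5.4 kcal/mol barrier in electronic energy above the minimum at the reactant end of the path at B3LYP-D3(BJ)/def2-SVP in the gas phase. Single points on the same geometries give an 8.1 kcal/mol barrier in electronic energy above the minimum at the reactant end of the path at ωB97M-V/def2-TZVP//B3LYP-D3(BJ)/def2-SVP in the gas phase.

B: Against the number put forward from the structures?

A: On the height, the blind forecast of 15.0 kcal/mol for the barrier in electronic energy above the minimum at the reactant end of the path at B3LYP-D3(BJ)/def2-SVP in the gas phase was 9.6 kcal/mol too high.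

B: Is there any second episode beyond the saddle point?

A: Concerning the shape of the path, the blind forecast that the path would run in one stage holds: the path runs in one stage.

B: Then show me the shared edge at the far end of the stretch.

A: Look at C4 and N9 once more: at 98% of the stretch of the path in which the bonds change the electronic energy at B3LYP-D3(BJ)/def2-SVP in the gas phase is 1.9 kcal/mol below the minimum at the reactant end of the path, with C4-N9 at 2.00 Å (bond order 0.18).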